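Note to self, read the groups off the drawing: in `CC(C)[C@@H]1[C@@H]([N+](=O)[O-])[C@:6]2(C)[N:1]=[N:2][C@H:8]1[N:3]=[N:9]2`, C6 carries a methyl group and C8 carries a hydrogen. The ring carbon next to C6 has a nitro group and a hydrogen, the ring carbon next to C8 has an isopropyl group and a hydrogen, and these two carbons are bonded to each other. C6 and C8 are tied together three ways: by the double-bonded pair N1 and N2, by the double-bonded pair N9 and N3, and by that substituted two-carbon link. The step is a loss of dinitrogen: C6-N9 breaks and N3-C8 breaks, and N3 and N9 leave as `[N:3]#[N:9]`, with N9-N3 rising to a triple bond. What stays behind is `CC(C)[C@@H]1[C@@H]([N+](=O)[O-])[C:6](C)=[N:1][N:2]=[CH:8]1`, a single ring of six atoms. On the ring side, C6-N1 rises to a double bond, C8-N2 rises to a double bond, and N2-N1 drops to a single bond. C6 and C8 each end with three neighbours.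

For this reaction's class there is a card (the numbers of one class's reactions, counted together), made from 30 reactions that we computed ourselves; as drawn, each is a retro-Diels-Alder loss of dinitrogen from the bridged adduct of an azine and an alkene or allene; all of them start from the adduct of 3-methyl-1,2,4,5-tetrazine and an (E)-1,2-disubstituted alkene. At ωB97M-V/def2-TZVP//B3LYP-D3(BJ)/def2-SVP in the gas phase, all energies are electronic; a barrier counts from the minimum at the reactant end of the path. The card's barriers have a median of 12.0 kcal/mol; eight of ten lie between 11.4 kcal/mol and 13.0 kcal/mol. The card checks itself: one member is left out and estimated by the median of the rest, and so each in turn; the mean miss is 0.6 kcal/mol, and for 100% of the members the estimate comes within two kcal/mol. Estimated from the other members alone, this reaction's barrier is 12.1 kcal/mol. This reaction's barrier from the calculation itself is 11.2 kcal/mol. The range of eight in ten of the card's barriers has this one under its lower end. The estimate is 0.9 kcal/mol too high; this miss is larger than the card's mean error, 0.6 kcal/mol. Of the two breaking bonds the card counts, in each reaction, the shorter and the longer; at the saddle point, the shorter breaking bond (N3-C8 here): between 1.77 Å and 1.81 Å in eight of ten of the card's reactions, 1.79 Å by the card's estimate, 1.78 Å in the calculation; the longer breaking bond (C6-N9 here): between 1.81 Å and 1.85 Å in eight of ten of the card's reactions, 1.83 Å by the card's estimate, 1.83 Å in the calculation.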